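The drawn step, `O=C1N([C@H]2CC[C@H](CC[N:4]3C[C@H](C)c4c(CC3)ccc(c4)Cl)CC2)C([C@H]2CCCC[C@H]21)=O.C([CH2:9][Br:6])=C>>C=C[CH2:9][N@@+:4]1(CC[C@H]2CC[C@H](N3C(=O)[C@H]4CCCC[C@H]4C3=O)CC2)CCc2ccc(Cl)cc2[C@@H](C)C1.[Br-:6]`, has two reacting centres: the nitrogen N4 of the substrate and the methylene carbon C9 of the allyl bromide. The substrate holds a seven-membered ring fused to a chlorine-bearing benzene ring. N4 is a member of that ring, bonded to two ring methylene carbons and to a two-carbon chain attached to a cyclohexane ring that bears a cyclic imide. A methyl group stands on the ring carbon one atom removed from N4. In the allyl bromide, C9 carries Br6, two hydrogens and a vinyl group. Between the two sides of the drawing, the N4-C9 bond forms and the C9-Br6 bond breaks; in the product N4 bears four carbon groups and a formal positive charge, and Br6 is a bromide ion. The drawing shows a substitution of halide by a tertiary amine.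

How high is the saddle point of this step? And what becomes of that figure when the kind of energy or its zero is changed? For the numbers, counting starts at the separated molecules, in gas-phase electronic energy, save where noted. The geometries and energies are those of the neural network potential OrbMol v2. For this saddle point the computation gives a barrier of 19.7 kcal/mol above the isolated molecules, in electronic energy. One starting conformer lies behind the barrier.

What does the kind of energy do to that figure? The barrier counted from the isolated molecules grows by 14.9 kcal/mol once free energy (low modes after Grimme, 1 atm and 298 K) takes the place of electronic energy. The same saddle point then carries a barrier of 34.6 kcal/mol above the isolated molecules, in free energy. In the Grimme treatment, each vibration's entropy lies between that of a harmonic oscillator and that of a free rotor, the softer vibration lying closer to the rotor, while zero-point energy and enthalpy stay harmonic.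

Where does the count begin? For two partners the count has two zeros. Taken from the other zero, the saddle point shows a barrier of 24.5 kcal/mol above the partners' complex, in electronic energy. From the complex of the two partners the electronic barrier is 4.8 kcal/mol higher than from the isolated molecules. The free-energy counterpart is a barrier of 27.0 kcal/mol above the partners' complex, in free energy. The potential was fitted to ωB97M-V/def2-TZVPD.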